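Student: how far does the barrier of this rearrangement depend on the level at which it is evaluated?

Tutor: Let us begin with the molecule, `FC(F)[C:9]#[C:5][CH2:1][O:2][CH:6]=[CH2:4]`. A difluoromethyl group sits on the alkyne carbon C9. The other alkyne carbon, C5, carries the methylene C1, and C1 is bonded to the ether oxygen O2. On the far side of O2 stands a vinyl group, C6 and its terminal methylene C4. The product is `FC(F)[C:9]([CH2:4][CH:6]=[O:2])=[C:5]=[CH2:1]`. Reading one drawing against the other, C4-C9 forms and O2-C1 breaks. C6-O2 rises to a double bond, which gives the aldehyde, and C4-C6 drops to a single bond. C1-C5 rises to a double bond, while the triple bond C5-C9 is drawn as a double bond in the product, so an allene results. At the saddle point the reacting atoms form a ring of six atoms.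

The saddle point and the minima on both sides were optimised at B3LYP-D3(BJ)/def2-SVP, and every other level is a single point on those structures. What does each of these levels do to the barrier, and how high is the barrier at each? One convention is needed before any energy: energies are given in electronic energy at B3LYP-D3(BJ)/def2-SVP in the gas phase, unless something else is named, and a barrier is counted from the reactant at its lowest located minimum.

The shifts come before the barriers, starting with the same functional in another basis set: set against B3LYP-D3(BJ)/def2-SVP, B3LYP-D3(BJ)/def2-TZVP//B3LYP-D3(BJ)/def2-SVP moves the barrier, counted from the reactant at its lowest located minimum, by 0.8 kcal/mol, which counts as about the same, both in electronic energy in the gas phase. Next comes a different functional in the basis set of the geometries: set against B3LYP-D3(BJ)/def2-SVP, PBE0-D3(BJ)/def2-SVP//B3LYP-D3(BJ)/def2-SVP lowers the barrier, counted from the reactant at its lowest located minimum, by 1.2 kcal/mol, both in electronic energy in the gas phase. Two levels remain. For one of them, set against B3LYP-D3(BJ)/def2-SVP, M06-2X/6-311+G(d,p)//B3LYP-D3(BJ)/def2-SVP raises the barrier, counted from the reactant at its lowest located minimum, by 3.7 kcal/mol, both in electronic energy in the gas phase. For the other, set against B3LYP-D3(BJ)/def2-SVP, ωB97X-D/def2-TZVP//B3LYP-D3(BJ)/def2-SVP raises the barrier, counted from the reactant at its lowest located minimum, by 4.3 kcal/mol, both in electronic energy in the gas phase.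

Now the barriers themselves, in that order. The starting value is a 23.7 kcal/mol barrier in electronic energy above the reactant at its lowest located minimum at B3LYP-D3(BJ)/def2-SVP in the gas phase. The single point that comes next yields a 24.5 kcal/mol barrier in electronic energy above the reactant at its lowest located minimum at B3LYP-D3(BJ)/def2-TZVP//B3LYP-D3(BJ)/def2-SVP in the gas phase. Then the calculation finds a 22.5 kcal/mol barrier in electronic energy above the reactant at its lowest located minimum at PBE0-D3(BJ)/def2-SVP//B3LYP-D3(BJ)/def2-SVP in the gas phase. After it stands a 27.4 kcal/mol barrier in electronic energy above the reactant at its lowest located minimum at M06-2X/6-311+G(d,p)//B3LYP-D3(BJ)/def2-SVP in the gas phase. The list closes with a 28.1 kcal/mol barrier in electronic energy above the reactant at its lowest located minimum at ωB97X-D/def2-TZVP//B3LYP-D3(BJ)/def2-SVP in the gas phase.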